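In `CC(C)(C)OC(=O)[C@H]1C[C@H:2]2[N:1]=[N:8][C@@H:3]1[CH:6]=[N:7]2>>CC(C)(C)OC(=O)[C@H]1C[CH:2]=[N:7][CH:6]=[CH:3]1.[N:8]#[N:1]`, C2 and C3 each carry one hydrogen. C2 has a methylene group as a neighbour, and C3 has as a neighbour the ring carbon that bears a tert-butyl ester group. N1, N8 and N7 carry no hydrogen.

The step drawn here, read from left to right, is a retro-Diels-Alder loss of dinitrogen from the bicyclic adduct of an azine and an alkene.

What is the molecule on the left? It is a bicycle with C2 and C3 as bridgeheads, joined by three bridges of two atoms each. One bridge is N1 and N8, linked by a double bond. A second runs from C3 through C6 and N7 to C2, with one hydrogen on C6. The third is the ester-bearing carbon and the methylene carbon, linked by a single bond.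

What stands on the right? There are two molecules. One is dinitrogen, made of N8 and N1. The other is a single ring of six atoms, five of them carbon and one nitrogen, and it carries the tert-butyl ester group. No atom on either side has a formal charge.

Which bonds are gone, and which are new? Two bonds break, C3-N8 and N1-C2, and no two atoms that stood apart on the left are bonded on the right. Among atoms already bonded, C3-C6 rises to a double bond, C2-N7 rises to a double bond, and N7-C6 drops to a single bond. N8-N1 rises to a triple bond.

One set of geometries, optimised at B3LYP-D3(BJ)/def2-SVP, serves both levels; each reaction energy is taken between the separate, relaxed molecules of the two sides; the energies are electronic, in the gas phase.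

This step's reaction energy reads -30.2 kcal/mol at B3LYP-D3(BJ)/def2-SVP and -36.2 kcal/mol at B3LYP-D3(BJ)/def2-TZVP: the reaction energy shifts by -6.0 kcal/mol.

For this class (538 counted steps), the median shift is -5.9 kcal/mol and eight of ten fall between -6.4 kcal/mol and -5.3 kcal/mol; among those counted, this step lies inside that span.

For a further step of this class, take 5.9 kcal/mol off the value at B3LYP-D3(BJ)/def2-SVP, and the result estimates that step's reaction energy at B3LYP-D3(BJ)/def2-TZVP, give or take 0.6 kcal/mol (how far that span reaches from its median); that margin is on the change of level alone.

On this step: -30.2 kcal/mol less 5.9 kcal/mol gives -36.1 kcal/mol; at B3LYP-D3(BJ)/def2-TZVP the calculation gives -36.2 kcal/mol, a gap of 0.1 kcal/mol, inside the margin.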